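`C/[N+:8]([O-:7])=[CH:6]/C#N.C/[CH:9]=[N:5]/c1ccccc1`

Start with the ring of five atoms in which the bonds change, and take nothing about it on trust: C6, N8 and O7 come from one molecule, C9 and N5 from the other, in `C/[N+:8]([O-:7])=[CH:6]/C#N.C/[CH:9]=[N:5]/c1ccccc1>>C[N:8]1[O:7][C@@H:9](C)[N:5](c2ccccc2)[C@H:6]1C#N`. The step drawn here, read from left to right, is a 1,3-dipolar cycloaddition of a nitrone to an imine.

Read the partners atom by atom. The nitrone, `C/[N+:8]([O-:7])=[CH:6]/C#N`, carries a formal positive charge on N8 and a formal negative charge on O7. N8 also holds a methyl group, and C6, double-bonded to N8, holds a hydrogen and the cyano group. The imine, `C/[CH:9]=[N:5]/c1ccccc1`, has a double bond between C9 and N5; C9 holds a hydrogen and a methyl group, and N5 holds a phenyl ring.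

The drawing pairs C6 with N5 and O7 with C9. C6-N5 forms and O7-C9 forms: two new bonds, and they close the ring. C6-N8 drops to a single bond, and N5-C9 drops to a single bond. In the drawn product, O7 is bonded to N8 and C9, and N5 is bonded to C9 and C6. The cyano group stays on C6, the methyl groups stay on N8 and C9, and the phenyl ring stays on N5. The formal charges on N8 and O7 are gone, and C6 and C9 each carry four different neighbours.

That is all the drawing offers. A sceptic asks next what each number will mean. Unless something else is named, an energy here is an electronic energy at B3LYP-D3(BJ)/def2-SVP in the gas phase and a barrier is counted from the complex of the two partners. The bond orders are of Wiberg's kind, in the IAO basis and the charges are IAO charges.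

Where on the path does the transition state lie? The transition state comes at 57% of the stretch of the path in which the bonds change. How much of the change in the forming bonds is done there? The two forming bonds have made 47% of their change in bond order at the transition state, on average: by that measure (under 40% early, over 60% late) it is central; where it lies on the way, in per cent of the stretch, is another measure. How far apart do C6 and N5 stand at that point, and O7 and C9? 57% into the stretch of the path in which the bonds change, the electronic energy at B3LYP-D3(BJ)/def2-SVP in the gas phase stands at 21.9 kcal/mol above the complex of the two partners; C6-N5 is 2.01 Å long (bond order 0.42), O7-C9 is 1.90 Å long (0.48).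

What is the climb to that transition state worth? The calculation gives a barrier of 21.9 kcal/mol at B3LYP-D3(BJ)/def2-SVP in the gas phase, in electronic energy, above the complex of the two partners. Beside it stands a barrier of 22.2 kcal/mol at ωB97M-V/def2-TZVP//B3LYP-D3(BJ)/def2-SVP in the gas phase, in electronic energy, above the complex of the two partners.

What then has become of C6-N5 and O7-C9 on the far side of the transition state? 97% into the stretch of the path in which the bonds change, the electronic energy at B3LYP-D3(BJ)/def2-SVP in the gas phase stands at 0.1 kcal/mol above the complex of the two partners; C6-N5 is 1.53 Å long (bond order 0.91), O7-C9 is 1.51 Å long (0.87). The point at 97% of that stretch is not the path's end: its energy stands 8.6 kcal/mol above the minimum at the product end of the path. The step as a whole has a reaction energy of -8.5 kcal/mol at B3LYP-D3(BJ)/def2-SVP in the gas phase, in electronic energy, between the minima at the two ends of the path.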